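A: Take the structures as drawn: `C1CC[NH+:10](C1)[C@@]([O-:6])(C1CC[C@@H](O)C=1c1ccc(cc1)C)OCC(F)(F)F.[nH:1]1cccc[c:2]1=[O:4]>>C(CO[C@@]([OH:6])([N:10]1CCCC1)C1CC[C@H](C=1c1ccc(cc1)C)O)(F)(F)F.c1c[n:1][c:2]([OH:4])cc1`. In the substrate one carbon bears three groups of interest: O6 with a formal negative charge, N10 with a formal positive charge and H10, and a trifluoroethoxy group. In the pyridone, N1 carries H1 and is bonded to C2, and C2 carries the carbonyl oxygen O4.

B: Which bonds have to change?

A: O6-H1 and H10-O4 form, and N10-H10 and N1-H1 break. Two bonds to hydrogen form and two break. In the products O6 carries the former H1, O4 carries the former H10, and N10 and N1 carry neither.

B: What is the class of this step?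

A: As drawn, the step is a proton relay through 2-pyridone which converts a zwitterionic tetrahedral adduct into the neutral one.

B: What would one expect from these structures for the two breaking bonds?

A: The forecaster judged the oxide O6 to be the strongest base present. The forecaster reasoned that N1-H1 would have to stretch appreciably because the pyridone was a fairly poor acid.

B: And on the ammonium side?

A: The forecaster expected N10-H10 to stretch only modestly because the ammonium contact with O4 should be strong. The forecaster pictured both contacts forming a preorganised ring. It expected the barrier to reflect that ring and a strongly favourable charge annihilation.

B: What does the saddle point look like?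

A: The computed structure shows O6-H1 measuring 1.14 Å and H10-O4 at 1.48 Å and N10-H10 at 1.10 Å and N1-H1 at 1.36 Å in the transition structure.

B: And the two breaking bonds in the reactants?

A: There the computation yields N10-H10 measuring 1.04 Å at the reactant end of the path and N1-H1 at 1.06 Å at the start of the path.

B: The forming bonds in the products?

A: Those come out with O6-H1 at 0.99 Å in the path's last minimum and H10-O4 at 1.01 Å in the path's last minimum.

B: How did the two stretched bonds compare with the forecast?

A: On the bond to the ammonium nitrogen: the blind guess of 1.15 Å for N10-H10 in the transition state ended up 0.05 Å too long. The guess of 1.30 Å for N1-H1 proved 0.06 Å too short.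

B: How far has each bond changed at the transition state?

A: GFN2-xTB provided the bond orders, of Wiberg's kind. The forming bonds appear as O6-H1 with a bond order of 0.51 at the saddle and H10-O4 with a bond order of 0.20. The breaking bonds appear as N10-H10 with a bond order of 0.69 and N1-H1 with a bond order of 0.35. The carbon-oxygen bond of the pyridone appears as O4-C2 with a bond order of 1.39.

B: How high is the barrier?

A: Barriers count from the starting minimum, in gas-phase electronic energy, save where noted; in that minimum the molecules lie together as a single complex. Behind the geometries and energies stands OrbMol v2, which is a neural network potential. The climb comes out as a barrier of 4.1 kcal/mol. The blind guess of 3.0 kcal/mol for the barrier turned out 1.1 kcal/mol too low. A single starting conformer stands behind the barrier.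

B: And the balance of the whole step?

A: The calculation arrives at a reaction energy of -1.0 kcal/mol from start to end of the path, where the products lie together as one complex. The potential was fitted to ωB97M-V/def2-TZVPD. One shift fitted to DFT on like steps lowered the energy of the saddle point by three tenths of a kcal/mol.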